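Starting with the drawing: `CC[c:2]1o[cH:3][cH:5][cH:4]1.COC(=O)C[CH:6]=[O:9]>>CC[C@:2]12O[C@H:3]([CH:5]=[CH:4]1)[C@@H:6](CC(=O)OC)[O:9]2`. In the five-membered ring of `CC[c:2]1[cH:4][cH:5][cH:3]o1`, C2 carries the ethyl group and is bonded to the ring oxygen and to C4. C3 sits on the other side of that oxygen, carries a hydrogen and is bonded to C5. C4 and C5 each carry a hydrogen. In `COC(=O)C[CH:6]=[O:9]`, C6 is the aldehyde carbon: it holds a hydrogen, O9 through a double bond, and a methylene with the methyl ester group on it.

Reading the two sides against each other, two bonds form, C3-C6 and C2-O9. C6-O9 drops to a single bond, C3-C5 and C4-C2 each drop to a single bond, and C5-C4 rises to a double bond. The ring oxygen stays bonded to both C2 and C3, the ethyl group stays on C2, and the methylene with its ester stays on C6. The step drawn here, read from left to right, is a hetero-Diels-Alder reaction of a diene with a heterodienophile.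

At the saddle point the reacting atoms form a ring of six atoms, and the transition state is exo. The saddle point and the minima on both sides were optimised at B3LYP-D3(BJ)/def2-SVP in the gas phase; each other level here is a single point on those geometries.

Open for me: how high is the barrier at each level? Which way does each change of level go, and by how much? For these notes, energies are given in electronic energy at B3LYP-D3(BJ)/def2-SVP in the gas phase and a barrier is counted from the separated molecules, unless something else is named.

Shifts come first, one level at a time. Set against B3LYP-D3(BJ)/def2-SVP, B3LYP/6-31G(d)//B3LYP-D3(BJ)/def2-SVP raises the barrier, counted from the separated molecules, by 5.9 kcal/mol; both barriers are in electronic energy in the gas phase. For the other single point, set against B3LYP-D3(BJ)/def2-SVP, PBE0-D3(BJ)/def2-SVP//B3LYP-D3(BJ)/def2-SVP lowers the barrier, counted from the separated molecules, by 3.5 kcal/mol; both barriers are in electronic energy in the gas phase.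

Now the barriers themselves, in that same order, with the level of the geometry in front. On the geometries optimised at B3LYP-D3(BJ)/def2-SVP, the saddle point's and those of the minima on both sides, the barrier in electronic energy above the separated molecules in the gas phase comes to 17.6 kcal/mol at B3LYP-D3(BJ)/def2-SVP, 23.5 kcal/mol at B3LYP/6-31G(d) and 14.1 kcal/mol at PBE0-D3(BJ)/def2-SVP.

Last, what separates the two sides of the step, in the same order of levels. The calculation arrives at a 0.0 kcal/mol reaction energy between the separate, relaxed molecules of the two sides, in electronic energy at B3LYP-D3(BJ)/def2-SVP in the gas phase. Beside it stands a 5.9 kcal/mol reaction energy between the separate, relaxed molecules of the two sides, in electronic energy at B3LYP/6-31G(d)//B3LYP-D3(BJ)/def2-SVP in the gas phase. The remaining single point carries a -7.6 kcal/mol reaction energy between the separate, relaxed molecules of the two sides, in electronic energy at PBE0-D3(BJ)/def2-SVP//B3LYP-D3(BJ)/def2-SVP in the gas phase.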